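`[H]/N=N/[C:3](=[O:5])[CH2:7][OH:2]`

Which bonds have to be made and broken between C3, C7, O2, O5, H2 and H7 in `[H]/N=N/[C:3](=[O:5])[CH2:7][OH:2]>>[H]/N=N/[CH:3]([OH:5])[CH:7]=[O:2]`? Sorted by what happens to the bonds, this step stands with steps that start from one molecule, from two public data sets, recomputed at one level, in which likewise a carbon-hydrogen bond forms, a hydrogen-oxygen bond forms, a carbon-hydrogen bond breaks, a hydrogen-oxygen bond breaks, a carbon-oxygen single bond becomes a double bond and a carbon-oxygen double bond becomes a single bond. Of a structure only the changing bonds, and which of them have an atom in common, decide on membership; 10 non-hydrogen atoms is the largest member's size. Let us take this step label by label. Two bonds form, C3-H7 and O5-H2, and two break, C7-H7 and O2-H2. What are you starting from? You have a chain of two carbon atoms. C3 is a carbonyl carbon: it carries O5 through a double bond, it is joined to C7, and it bears a diazenyl group, two nitrogens linked by a double bond with a hydrogen on the terminal nitrogen. C7 is a methylene carbon: it carries H7, a second hydrogen and the hydroxyl oxygen O2, and O2 carries H2. What happens to the two carbon-oxygen bonds? C7-O2 rises to a double bond, and C3-O5 drops to a single bond. At the saddle point, C3, H7, C7, O2, H2 and O5 make up a ring of six reacting atoms. And what is new in the product? C3 now bears the former H7 and a hydroxyl group, O5 with the former H2, beside the diazenyl group and C7. C7 is now an aldehyde carbon, with O2 as its doubly bonded oxygen. Measured from the minimum at the reactant end of the path, the two barriers share one level, B3LYP-D3(BJ)/def2-SVP, which also gave geometries and harmonic frequencies; the gas counts as ideal, 1 atm, 298.15 K; in this class one molecule passes through the saddle point. Three terms lead from the electronic barrier to the free energy of activation: zero-point energy, thermal enthalpy, and minus the temperature times the entropy, each as a change. This step's barrier: 43.0 kcal/mol in electronic energy, 41.2 kcal/mol in free energy; the correction is -1.8 kcal/mol. 76 steps of the class are counted: their median correction is -3.2 kcal/mol, and four of five run from -4.3 kcal/mol to -2.5 kcal/mol; this step's correction lies over that range. To estimate a further step of this class, take 3.2 kcal/mol off its electronic barrier and expect to be within 1.1 kcal/mol, as for at least four in five counted steps. Here: 43.0 kcal/mol less 3.2 kcal/mol leaves 39.8 kcal/mol, against 41.2 kcal/mol computed: 1.4 kcal/mol apart, outside the margin.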